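In `N#C[C:7]([CH:2]=[CH2:3])=[CH2:4].CC(=O)[C:1]#[CH:6]>>CC(=O)[C:1]1=[CH:6][CH2:4][C:7](C#N)=[CH:2][CH2:3]1`, the cyano group sits on C7, the inner diene carbon next to the methylene end C4. The other methylene end, C3, hangs on C2, which carries one hydrogen. On the alkyne, the acetyl group sits on C1, and C6 carries a hydrogen.

Which bonds must change? C3-C1 and C4-C6 are the two new bonds, and a ring of six carbons closes. C3-C2 and C7-C4 each drop to a single bond, C2-C7 rises to a double bond, and the triple bond C1-C6 ends as a double bond.

As drawn, from left to right, this step is a Diels-Alder reaction with an alkyne as the dienophile.

Turning an acyl group about its bond to the alkyne carbon can give more than one saddle point, and only one of them is given here, so its barrier is not shown to be the lowest; in a check of twelve reactions of ester and ketone alkynes (b3lyp-d3bj with def2-svp, three starts each, one group turned) two or three were found, the next about as high as the lowest on ten.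

How high should the climb be? From these structures the forecaster expected the acetyl group to make the alkyne a good acceptor, which should speed the addition. The forecaster reasoned that the cyano group would pull electron density out of the diene too, and that this would weaken the match between the partners. The alkyne was expected to pay a bit of extra distortion to reach a bent geometry. The forecaster concluded that the barrier would sit somewhat above that of an activated alkene dienophile with an unsubstituted diene.

How much energy should the step release? The forecaster reasoned that trading two diene pi bonds and one alkyne pi bond for two sigma bonds and a new double bond should be a gain. It mistakenly thought that the cyano and acetyl groups would each give up some conjugation, which should trim that gain slightly; in fact both stay conjugated with a ring double bond in the drawn product.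

What does the calculation say of the climb? Unless something else is named, an energy here is an electronic energy at ωB97M-V/def2-TZVP on geometries from B3LYP-D3(BJ)/def2-SVP in the gas phase and a barrier is counted from the separated molecules. The saddle point stands at a 17.2 kcal/mol barrier in electronic energy above the separated molecules at ωB97M-V/def2-TZVP//B3LYP-D3(BJ)/def2-SVP in the gas phase. On the height of that saddle point, the blind forecast of 22.0 kcal/mol for the barrier in electronic energy above the separated molecules at ωB97M-V/def2-TZVP//B3LYP-D3(BJ)/def2-SVP in the gas phase turned out 4.8 kcal/mol too high.

Does that number stay put when the kind of energy changes? Zero-point energy comes in first, with an 18.3 kcal/mol barrier in electronic energy with zero-point energy above the separated molecules at ωB97M-V/def2-TZVP//B3LYP-D3(BJ)/def2-SVP in the gas phase. Beside it, at B3LYP-D3(BJ)/def2-SVP in the gas phase, electronic energy with zero-point energy in place of electronic energy raises the barrier, counted from the separated molecules, by 1.1 kcal/mol.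

The enthalpy of activation is the difference in enthalpy between the saddle point and the separated molecules, that is, electronic energy with zero-point energy and the thermal energy at the chosen temperature. This kind of energy brings a 17.8 kcal/mol barrier in enthalpy above the separated molecules at ωB97M-V/def2-TZVP//B3LYP-D3(BJ)/def2-SVP in the gas phase. For the same comparison, at B3LYP-D3(BJ)/def2-SVP in the gas phase, enthalpy in place of electronic energy moves the barrier, counted from the separated molecules, by 0.6 kcal/mol: the two values count as about the same.

Free energy comes next, with a 30.7 kcal/mol barrier in free energy (harmonic, 1 atm) above the separated molecules at ωB97M-V/def2-TZVP//B3LYP-D3(BJ)/def2-SVP in the gas phase. At B3LYP-D3(BJ)/def2-SVP in the gas phase, free energy (harmonic, 1 atm) in place of electronic energy raises the barrier, counted from the separated molecules, by 13.5 kcal/mol. The treatment of low modes enters with a 31.5 kcal/mol barrier in free energy (low modes after Grimme, 1 atm) above the separated molecules at ωB97M-V/def2-TZVP//B3LYP-D3(BJ)/def2-SVP in the gas phase. At B3LYP-D3(BJ)/def2-SVP in the gas phase, free energy (low modes after Grimme, 1 atm) in place of electronic energy raises the barrier, counted from the separated molecules, by 14.3 kcal/mol. The standard state is the remaining choice, and it brings a 28.8 kcal/mol barrier in free energy (harmonic, 1 M) above the separated molecules at ωB97M-V/def2-TZVP//B3LYP-D3(BJ)/def2-SVP in the gas phase. At B3LYP-D3(BJ)/def2-SVP in the gas phase, free energy (harmonic, 1 M) in place of electronic energy raises the barrier, counted from the separated molecules, by 11.6 kcal/mol. That standard state, combined with the Grimme treatment, stands at a 29.6 kcal/mol barrier in free energy (low modes after Grimme, 1 M) above the separated molecules at ωB97M-V/def2-TZVP//B3LYP-D3(BJ)/def2-SVP in the gas phase. At B3LYP-D3(BJ)/def2-SVP in the gas phase, free energy (low modes after Grimme, 1 M) in place of electronic energy raises the barrier, counted from the separated molecules, by 12.4 kcal/mol.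

Does the height hang on the level of theory, with the geometries held fixed? One set of structures, the saddle point and the minima on both sides as optimised at B3LYP-D3(BJ)/def2-SVP, gives a barrier in electronic energy above the separated molecules in the gas phase of 10.4 kcal/mol at B3LYP-D3(BJ)/def2-SVP, 16.7 kcal/mol at B3LYP/6-31G(d), 13.6 kcal/mol at M06-2X/6-31G(d), 15.0 kcal/mol at ωB97X-D/def2-SVP and 17.2 kcal/mol at ωB97M-V/def2-TZVP.

Three of these levels can be set one at a time against the level of the geometries. With B3LYP-D3(BJ)/def2-SVP as the reference, B3LYP/6-31G(d)//B3LYP-D3(BJ)/def2-SVP gives a barrier, counted from the separated molecules, that is 6.3 kcal/mol higher, in electronic energy in the gas phase. Next, with B3LYP-D3(BJ)/def2-SVP as the reference, M06-2X/6-31G(d)//B3LYP-D3(BJ)/def2-SVP gives a barrier, counted from the separated molecules, that is 3.2 kcal/mol higher, in electronic energy in the gas phase. Finally for this comparison, with B3LYP-D3(BJ)/def2-SVP as the reference, ωB97X-D/def2-SVP//B3LYP-D3(BJ)/def2-SVP gives a barrier, counted from the separated molecules, that is 4.6 kcal/mol higher, in electronic energy in the gas phase.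

Where does the step lead, once the ring has closed? The path ends with a -65.3 kcal/mol reaction energy in electronic energy between the minima at the two ends of the path at ωB97M-V/def2-TZVP//B3LYP-D3(BJ)/def2-SVP in the gas phase. Another level gives a -67.6 kcal/mol reaction energy in electronic energy between the minima at the two ends of the path at B3LYP-D3(BJ)/def2-SVP in the gas phase. The separate molecules show a -70.4 kcal/mol reaction energy in electronic energy between the separate, relaxed molecules of the two sides at ωB97M-V/def2-TZVP//B3LYP-D3(BJ)/def2-SVP in the gas phase. The blind forecast of -47.0 kcal/mol for the reaction energy in electronic energy between the separate, relaxed molecules of the two sides at ωB97M-V/def2-TZVP//B3LYP-D3(BJ)/def2-SVP in the gas phase turned out 23.4 kcal/mol too high.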